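`[CH2:2]=[N+:6]=[N-:4].C[C:3]#[C:9]c1ccco1`

The question: what happens to the barrier of this cycloaddition when the group on C9 of the alkyne is 2-furyl in one member and difluoromethyl in the other?

On C3 sits a methyl group and on C9 the varied group, as the reaction drawn for the 2-furyl member shows: `[CH2:2]=[N+:6]=[N-:4].C[C:3]#[C:9]c1ccco1>>C[C:3]1=[C:9](c2ccco2)[N:4]=[N:6][CH2:2]1`. Diazomethane, `[CH2:2]=[N+:6]=[N-:4]`, offers C2 and N4 as its two ends, with N6 between them. The alkyne is `C[C:3]#[C:9]c1ccco1` in the 2-furyl member and `C[C:3]#[C:9]C(F)F` in the difluoromethyl member. Two new bonds form, C2-C3 and N4-C9, and they close the ring of `CC1=C(c2ccco2)N=NC1`. The varied group therefore stands directly on an atom that gains a bond.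

The forecaster pictured diazomethane as a nucleophilic dipole. Its barrier should drop when a group on the alkyne lowers the empty orbital. The difluoromethyl group was expected to act as a pure inductive acceptor that would pull electron density away from the triple bond. The 2-furyl group was expected to conjugate with the triple bond, but its ring oxygen would donate into the pi system and partly offset the lowering of the empty orbital. The forecaster reasoned too that the ring would give up some of its conjugation with the alkyne at the transition state. The forecaster concluded that the difluoromethyl member would have the lower barrier, and it guessed the size of the gap as well.

What follows is electronic energy at ωB97M-V/def2-TZVP on geometries from B3LYP-D3(BJ)/def2-SVP in the gas phase, with each barrier counted from the complex of the two partners, wherever nothing else is named. As for the order of the two members, the blind forecast that the difluoromethyl member would have the lower barrier holds: the barrier in electronic energy above the complex of the two partners at ωB97M-V/def2-TZVP//B3LYP-D3(BJ)/def2-SVP in the gas phase for the difluoromethyl member, 19.0 kcal/mol, is lower than that for the 2-furyl member, 21.8 kcal/mol. The blind forecast of 2.5 kcal/mol for the gap by which the difluoromethyl member would lie below the other, both barriers taken in electronic energy above the complex of the two partners at ωB97M-V/def2-TZVP//B3LYP-D3(BJ)/def2-SVP in the gas phase, came out 0.3 kcal/mol too small, which counts as a hit. In the calculation, the barrier in electronic energy above the complex of the two partners at ωB97M-V/def2-TZVP//B3LYP-D3(BJ)/def2-SVP in the gas phase of the 2-furyl member lies 2.8 kcal/mol above that of the difluoromethyl member.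

Now the transition states. In each member the reacting atoms form a ring of five atoms. The bond to look at is N4-C9, on the atom that carries the varied group; then comes C2-C3. The bond orders are of Wiberg's kind, in the IAO basis, at B3LYP-D3(BJ)/def2-SVP. Along the path, the transition state is early in both members. For these two forming bonds, the two members are about the same in the mean share of their change in bond order that the two forming bonds have made, the share of its change in bond order that C2-C3 has made, the share of its change in bond order that N4-C9 has made and the synchronicity, all at the transition state.

At the end of the path stands the closed ring, `CC1=C(c2ccco2)N=NC1` or `CC1=C(C(F)F)N=NC1`. For this end point, the reaction energy in electronic energy between the minima at the two ends of the path at ωB97M-V/def2-TZVP//B3LYP-D3(BJ)/def2-SVP in the gas phase for the 2-furyl member, -51.5 kcal/mol, is higher than that for the difluoromethyl member, -54.7 kcal/mol.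

A second pair of barriers stands beside the first. The 2-furyl member has a 20.0 kcal/mol barrier in electronic energy above the complex of the two partners at B3LYP-D3(BJ)/def2-SVP in the gas phase for the 2-furyl member. The difluoromethyl member has a 17.8 kcal/mol barrier in electronic energy above the complex of the two partners at B3LYP-D3(BJ)/def2-SVP in the gas phase for the difluoromethyl member.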